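Let us draw the two formamides side by side, the ethyl member `CC[N:1]([CH3:3])[CH:6]=[O:7]` and the isopropyl member `CC(C)[N:1]([CH3:3])[CH:6]=[O:7]`. In each, N1 carries three groups: the formyl carbon C6, the methyl carbon C3 and the alkyl group that we vary. C6 holds H6 and O7, and C3 holds H3 among its hydrogens. The step we want is `CC[N:1]([CH:6]=[O:7])[CH3:3]>>[O+:7]#[C-:6].CC[N:1]=[CH2:3].[H][H]`, with the same labels in the isopropyl member. Reading the drawing, we see H3-H6 form while C6-H6, C3-H3 and N1-C6 break, and N1-C3 rises to a double bond and C6-O7 to a triple bond. Out come dihydrogen, carbon monoxide and an imine. The one change sits on N1, an atom that loses a bond, and the ethyl or isopropyl group itself keeps all its bonds.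

What does that change do to the barrier? The forecaster reasoned that a group one bond removed from the changing atoms would have only a small effect. It expected isopropyl to be a slightly stronger donor than ethyl. The branched group should also weaken the amide conjugation in the reactant. Both influences should point toward a slightly easier reaction for isopropyl. The forecaster concluded that the two barriers would be nearly identical, with isopropyl marginally lower.

Energies are given in electronic energy at ωB97M-V/def2-TZVP//B3LYP-D3(BJ)/def2-SVP in the gas phase, unless something else is named, and a barrier is counted from the minimum at the reactant end of the path. The blind forecast that the two barriers would come out about the same does not hold: the barrier in electronic energy above the minimum at the reactant end of the path at ωB97M-V/def2-TZVP//B3LYP-D3(BJ)/def2-SVP in the gas phase for the isopropyl member, 90.0 kcal/mol, is lower than that for the ethyl member, 91.3 kcal/mol. On the size of the gap, the blind forecast of 0.6 kcal/mol for the gap between the two barriers in electronic energy above the minimum at the reactant end of the path at ωB97M-V/def2-TZVP//B3LYP-D3(BJ)/def2-SVP in the gas phase came out 0.7 kcal/mol too small. Counted across the pair, the barrier in electronic energy above the minimum at the reactant end of the path at ωB97M-V/def2-TZVP//B3LYP-D3(BJ)/def2-SVP in the gas phase of the ethyl member lies 1.3 kcal/mol above that of the isopropyl member.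

Now we go to the saddle point of each member. Both have a ring of five of the six named atoms, with one changing bond outside it. The bond to ask about is N1-C6, on the atom that carries the group; then come C6-H6, C3-H3 and H3-H6, and the charges on the atoms they join. The bond orders are of Wiberg's kind, in the IAO basis and the charges are IAO charges, at B3LYP-D3(BJ)/def2-SVP. The two members are about the same in the mean share of their change in bond order that the four forming and breaking bonds have made, the charge on C6, the charge on H6, the charge on H3, the charge on C3, the charge on N1 and the synchronicity, all at the transition state. As for the place of the saddle point along the path, the transition state is late in both members.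

We still want to see where the step ends. Here the reaction energy in electronic energy between the minima at the two ends of the path at ωB97M-V/def2-TZVP//B3LYP-D3(BJ)/def2-SVP in the gas phase for the isopropyl member, 48.2 kcal/mol, and that for the ethyl member, 49.1 kcal/mol, are about the same.

One more pair goes on the board, from the level of the geometries. The ethyl member shows a barrier of 89.3 kcal/mol in electronic energy above the minimum at the reactant end of the path at B3LYP-D3(BJ)/def2-SVP in the gas phase for the ethyl member. The isopropyl member shows a barrier of 88.2 kcal/mol in electronic energy above the minimum at the reactant end of the path at B3LYP-D3(BJ)/def2-SVP in the gas phase for the isopropyl member.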